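`CC(C)/[CH:4]=[S+:8]/[O-:6].C[C:9]#[CH:1]`

One change between the two structures: the group on C9 of the alkyne. In one member it is methyl, `[CH:1]#[C:9]C`; in the other it is cyanomethyl, `[CH:1]#[C:9]CC#N`, where a methylene carbon on C9 carries the cyano group. The partner stays the same in both, `CC(C)/[CH:4]=[S+:8]/[O-:6]`, with a positive formal charge on S8 and a negative one on O6. Drawn out for the methyl member, with the reacting atoms labelled: `CC(C)/[CH:4]=[S+:8]/[O-:6].C[C:9]#[CH:1]>>CC(C)[C@H:4]1[S:8][O:6][C:9](C)=[CH:1]1`.

Reading the drawing: two bonds form, C4-C1 and O6-C9. C4-S8 is drawn double in the partner and drops to a single bond in the product. C1-C9 is drawn triple in the alkyne and double in the product. The product has a ring of five atoms, C4, S8, O6, C9 and C1, and the formal charges are gone. The cyanomethyl member does all of this with the same labels. So the varied group sits directly on an atom that gains a bond, C9, and one atom away from C1, the other alkyne carbon that gains one.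

Open questions. What does the swap do to the barrier? What happens to the bond at C9 at the transition state, and to the bond at C1? How evenly do the two new bonds form in each member? Where does each step end?

For the energies, the level is ωB97M-V/def2-TZVP//B3LYP-D3(BJ)/def2-SVP in the gas phase, the energies are given in electronic energy and a barrier is counted from the separated molecules, unless something else is named. From the methyl member to the cyanomethyl member the barrier in electronic energy above the separated molecules at ωB97M-V/def2-TZVP//B3LYP-D3(BJ)/def2-SVP in the gas phase goes down by 2.5 kcal/mol, from 20.9 kcal/mol to 18.4 kcal/mol.

Now each transition state. The bond to ask about at once is O6-C9, on the carbon that carries the group. In the optimised structures, O6-C9 at the transition state of the methyl member, 2.31 Å, is longer than that bond at the transition state of the cyanomethyl member, 2.22 Å. Then C4-C1, on the alkyne carbon that carries hydrogen: C4-C1 at the transition state of the methyl member, 2.13 Å, is shorter than that bond at the transition state of the cyanomethyl member, 2.17 Å.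

The bond orders are of Wiberg's kind, in the IAO basis, at B3LYP-D3(BJ)/def2-SVP. How far have the two forming bonds come on that measure? The mean share of their change in bond order that the two forming bonds have made at the transition state of the methyl member, 30%, and that at the transition state of the cyanomethyl member, 30%, are about the same, and the transition state is early in both members. How evenly do they change? The synchronicity at the transition state of the methyl member, 0.74, is smaller than that at the transition state of the cyanomethyl member, 0.80.

And the end of the step? The reaction energy in electronic energy between the separate, relaxed molecules of the two sides at ωB97M-V/def2-TZVP//B3LYP-D3(BJ)/def2-SVP in the gas phase for the cyanomethyl member, -57.5 kcal/mol, is lower than that for the methyl member, -54.2 kcal/mol. For a second view of the two barriers, the barrier in electronic energy above the separated molecules at B3LYP-D3(BJ)/def2-SVP in the gas phase for the cyanomethyl member, 7.9 kcal/mol, is lower than that for the methyl member, 10.7 kcal/mol.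

Does the O6-C9 distance at the transition state go along with the barrier in this pair?

In this pair the lower barrier in electronic energy above the separated molecules at ωB97M-V/def2-TZVP//B3LYP-D3(BJ)/def2-SVP in the gas phase goes with the shorter O6-C9 distance at the transition state.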